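`C[C:5](C)(c1ccc(Cl)cc1)[C:2](=[O:9])[N-:4][Br:3]`

Start with the left side as drawn. C2 is a carbonyl carbon: O9 sits on it, and its other two neighbours are N4 and C5. N4 carries the negative charge and a bromine, Br3. C5 carries no hydrogen; its four neighbours are two methyl groups, a benzene ring with a chlorine on it, and C2. The ring and the methyl groups stay on C5 on both sides of the arrow.

The step as drawn is `C[C:5](C)(c1ccc(Cl)cc1)[C:2](=[O:9])[N-:4][Br:3]>>C[C:5](C)(c1ccc(Cl)cc1)[N:4]=[C:2]=[O:9].[Br-:3]`. As drawn, from left to right, this step is a Hofmann rearrangement of an N-haloamide anion to an isocyanate and a halide ion.

Put the two sides next to each other and the changes can be read off. C5 sits on C2 at the left and on N4 at the right, so C5-N4 forms and C5-C2 breaks. Br3 stands alone at the right as an ion, so N4-Br3 breaks. C2 keeps O9 and N4, and C2-N4 rises to a double bond.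

What the drawing leaves open is the route between the two sides, and for that we turn to the calculation. What follows is electronic energy at B3LYP-D3(BJ)/ma-def2-SVP (with p functions on hydrogen) in a conductor-like polarizable continuum model of water, with each barrier counted from the minimum at the reactant end of the path, wherever nothing else is named; the geometries were optimised in that medium too. Alongside that, the bond orders are of Wiberg's kind, in the IAO basis.

Where does the transition state lie? The transition state lies at 33% of the stretch of the path in which the bonds change. The atoms to watch there are C5, N4 and Br3, and the bonds to read are C5-N4, C5-C2 and N4-Br3. Once 33% of the stretch of the path in which the bonds change lies behind, the electronic energy at B3LYP-D3(BJ)/ma-def2-SVP (with p functions on hydrogen) in a conductor-like polarizable continuum model of water has come to 13.2 kcal/mol above the minimum at the reactant end of the path; C5-N4 measures 2.27 Å (bond order 0.18), C5-C2 measures 1.85 Å (0.49), N4-Br3 measures 2.48 Å (0.37).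

How much of the bond change is done at the transition state? The three forming and breaking bonds have made 41% of their change in bond order at the transition state, on average: by that measure (under 40% early, over 60% late) it is central; where it lies on the way, in per cent of the stretch, is another measure. And between N4-Br3 and C5-N4, which has gone further at the transition state? N4-Br3 is further along than C5-N4 at the transition state.

What does the climb to that spot cost? For that climb the calculation finds a barrier that comes to 13.2 kcal/mol in electronic energy above the minimum at the reactant end of the path at B3LYP-D3(BJ)/ma-def2-SVP (with p functions on hydrogen) in a conductor-like polarizable continuum model of water. Beside it, the calculation also has a barrier that comes to 19.5 kcal/mol in electronic energy above the minimum at the reactant end of the path at ωB97M-V/def2-TZVP//B3LYP-D3(BJ)/ma-def2-SVP (with p functions on hydrogen) in a conductor-like polarizable continuum model of water.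

Do the three drawn bonds change together or one after the other? Along the path C5-N4 lags behind N4-Br3, and along the path C5-N4 lags behind C5-C2. Bond by bond, N4-Br3 is half changed at 29% of the stretch of the path in which the bonds change, C5-C2 is half changed at 35% of that stretch, and C5-N4 is half changed at 64% of that stretch. The path has a single stage.

The bond to look at now is C5-N4, and beside it C5-C2 and N4-Br3. Once 99% of the stretch of the path in which the bonds change lies behind, the electronic energy at B3LYP-D3(BJ)/ma-def2-SVP (with p functions on hydrogen) in a conductor-like polarizable continuum model of water has come to 29.9 kcal/mol below the minimum at the reactant end of the path; C5-N4 measures 1.54 Å (bond order 0.84), C5-C2 measures 2.22 Å (0.04), N4-Br3 measures 3.23 Å (0.01).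

From the point at 99% of that stretch the energy has 15.5 kcal/mol yet to fall to the minimum at the product end of the path. For the step as a whole, the calculation gives a reaction energy that comes to -45.4 kcal/mol in electronic energy between the minima at the two ends of the path at B3LYP-D3(BJ)/ma-def2-SVP (with p functions on hydrogen) in a conductor-like polarizable continuum model of water.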